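What do the drawn structures show? The methyl member is `C[C:1](C[N:3](C)[CH2:4]C)=[O:2]` and the amino member is `C[C:1](C[N:3](C)[CH2:4]N)=[O:2]`. Each is a methyl ketone. The carbonyl carbon C1 bears the oxygen O2, and one methylene group separates C1 from the tertiary nitrogen N3. N3 carries a methyl group and the methylene carbon C4.

Which bonds change? The products are `C[C:1]1([O:2][CH2:4]C)C[N:3]1C` and `C[C:1]1([O:2][CH2:4]N)C[N:3]1C`. N3-C1 forms and gives a three-membered ring. C4-O2 forms, and C4-N3 breaks. C1-O2 drops to a single bond. The four reacting atoms make a ring of four at the transition state.

Where does the one change sit? It sits directly on C4, an atom that takes on one bond and gives up another. One member has a methyl group there and the other an amino group.

What would one expect from the structures alone? The forecaster pictured C4 at the saddle point as partly detached from N3 and only partly attached to O2. It reasoned that such a carbon would be short of electrons and would carry positive charge. The lone pair of an amino group should be able to share that charge, while a methyl group was thought to offer only weak donation. The forecaster argued that the neutral reactants would feel this donation hardly at all, so that the effect should appear in the barrier. It therefore expected an advantage for the amino member.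

How high are the barriers? A word on conventions: what follows is electronic energy at B3LYP-D3/TZVP in the gas phase wherever nothing else is named, with each barrier counted from the reactant as the data set optimised it on its own. The energies are the RGD1 data set's own, at B3LYP-D3/TZVP; the set assigned each saddle point to its reaction with a trained classifier and reports no path followed from any of them at a DFT level; bond orders and charges are ours, at B3LYP-D3(BJ)/def2-SVP on the data set's geometries. On which member has the advantage: the blind forecast that the amino member would have the lower barrier holds: the barrier in electronic energy at B3LYP-D3/TZVP in the gas phase (above the reactant as the data set optimised it on its own) for the methyl member, 89.5 kcal/mol, is higher than that for the amino member, 70.8 kcal/mol. The calculation gives the difference directly: the barrier in electronic energy at B3LYP-D3/TZVP in the gas phase (above the reactant as the data set optimised it on its own) of the amino member lies 18.7 kcal/mol below that of the methyl member. On the size of the gap: the blind forecast of 10.0 kcal/mol for the gap by which the amino member would lie below the other, both barriers taken in electronic energy at B3LYP-D3/TZVP in the gas phase (above the reactant as the data set optimised it on its own), came out 8.7 kcal/mol too small.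

Where does each step come out in energy? By the calculation, the reaction energy in electronic energy at B3LYP-D3/TZVP in the gas phase (between the molecules of the two sides, each as the data set optimised it on its own) for the methyl member, 28.1 kcal/mol, is higher than that for the amino member, 26.0 kcal/mol. On the position of the saddle point: the transition state is late in both members.

How far have the bonds at C4 changed? A note on the quantities: the bond orders are of Wiberg's kind, in the IAO basis and the charges are IAO charges, at B3LYP-D3(BJ)/def2-SVP on the data set's geometries. The bonds to ask about are the two at C4. In the calculation, at the transition state of the methyl member, C4-N3 is further along than C4-O2, and at the transition state of the amino member, C4-O2 is less advanced than C4-N3.

And the ring-closing bond? The calculation finds that N3-C1 is further along than C4-O2 at the transition state of the methyl member, and that N3-C1 is further along than C4-O2 at the transition state of the amino member. For the amino group the calculation adds that at the transition state of the amino member, N3-C1 and C4-N3 are about equally far along.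

How evenly do the bonds change? By the calculation, the synchronicity at the transition state of the methyl member, 0.81, is larger than that at the transition state of the amino member, 0.70. Alongside this, the two members are about the same in the mean share of their change in bond order that the three forming and breaking bonds have made and the charge on C1, all at the transition state.

What charge sits on the migrating carbon and on the nitrogen it leaves? The calculation gives that the charge on C4 at the transition state of the amino member, 0.00 e, is more positive than that at the transition state of the methyl member, -0.06 e. By this measure, the calculation does not bear out the forecaster's guess that C4 itself would carry positive charge. It also gives that the charge on N3 at the transition state of the amino member, -0.30 e, is more negative than that at the transition state of the methyl member, -0.20 e.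

Does the charge on the oxygen go along with the barrier here?

In this pair the lower barrier in electronic energy at B3LYP-D3/TZVP in the gas phase goes with the more negative charge on O2 at the transition state.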